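How much does the barrier of this step depend on the level of theory I pick?

Let us begin with the ring of atoms in which the bonds change, and for that we need the reaction as drawn: `c1ccc([N+:7](=[CH2:1])[O-:5])cc1.c1coc(C[C:4]#[CH:9])n1>>c1ccc([N:7]2[CH2:1][CH:9]=[C:4](Cc3ncco3)[O:5]2)cc1`. At the saddle point the reacting atoms form a ring of five: C1, N7 and O5 come from `C=[N+]([O-])c1ccccc1`, while C4 and C9 come from `C#CCc1ncco1`. The step drawn here, read from left to right, is a 1,3-dipolar cycloaddition of a nitrone to an alkyne.

Read the two sides atom by atom. C1 carries two hydrogens and is doubly bonded to N7, which also bears the phenyl group and O5. C9 is the terminal alkyne carbon, and C4 bears the methylene link to the oxazole ring. On the right, C1-C9 forms and O5-C4 forms. C1-N7 drops to a single bond, and C9-C4 stands as a double bond in the product. The phenyl group stays on N7, and the oxazole ring stays on its methylene link.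

The saddle point and the minima on both sides were optimised at B3LYP-D3(BJ)/def2-SVP, and each of the other levels is a single point on those structures. That leaves some open questions. How high is the barrier at the level of the optimisation? What do the single points give? And how far does each of them stand from the first figure?

The level is B3LYP-D3(BJ)/def2-SVP in the gas phase, the energies are given in electronic energy and a barrier is counted from the separated molecules, unless something else is named. For the step at hand, the calculation arrives at a 2.3 kcal/mol barrier at B3LYP-D3(BJ)/def2-SVP in the gas phase, in electronic energy, above the separated molecules.

Now the single points, one level at a time. First comes B3LYP/6-31G(d), which assigns the step a 10.9 kcal/mol barrier at B3LYP/6-31G(d)//B3LYP-D3(BJ)/def2-SVP in the gas phase, in electronic energy, above the separated molecules. Next comes B3LYP-D3(BJ)/6-31G(d), with a 1.8 kcal/mol barrier at B3LYP-D3(BJ)/6-31G(d)//B3LYP-D3(BJ)/def2-SVP in the gas phase, in electronic energy, above the separated molecules. The complex of the two partners offers a second starting point, and from there the step has an 11.0 kcal/mol barrier at B3LYP-D3(BJ)/6-31G(d)//B3LYP-D3(BJ)/def2-SVP in the gas phase, in electronic energy, above the complex of the two partners. The depth of the complex is no sharp number here: in a double-zeta basis close partners borrow each other's basis functions, and that lowers both the complex and the transition state by a few kcal/mol against the separated molecules.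

Now the far end of the path, the product `C1=C(Cc2ncco2)ON(c2ccccc2)C1`. Its level of optimisation gives a reaction energy of -57.8 kcal/mol at B3LYP-D3(BJ)/def2-SVP in the gas phase, in electronic energy, between the separate, relaxed molecules of the two sides. The first single point gives a reaction energy of -51.6 kcal/mol at B3LYP/6-31G(d)//B3LYP-D3(BJ)/def2-SVP in the gas phase, in electronic energy, between the separate, relaxed molecules of the two sides. The second gives a reaction energy of -58.5 kcal/mol at B3LYP-D3(BJ)/6-31G(d)//B3LYP-D3(BJ)/def2-SVP in the gas phase, in electronic energy, between the separate, relaxed molecules of the two sides.

That brings us back to your question, with each single point set against the level of the optimisation. How far does the first one stand from it? From B3LYP-D3(BJ)/def2-SVP to B3LYP/6-31G(d)//B3LYP-D3(BJ)/def2-SVP the barrier, counted from the separated molecules, rises by 8.6 kcal/mol; both barriers are in electronic energy in the gas phase. And the second one? From B3LYP-D3(BJ)/def2-SVP to B3LYP-D3(BJ)/6-31G(d)//B3LYP-D3(BJ)/def2-SVP the barrier, counted from the separated molecules, moves by 0.5 kcal/mol: the two values count as about the same; both barriers are in electronic energy in the gas phase.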